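`C[Si](C)(C)C[C:6](=[CH2:2])[CH2:3][O:1][S@:4](C)=O`

Take your pencil and mark what has to be made and what has to be broken: C2-S4 forms and C3-O1 breaks in `C[Si](C)(C)C[C:6](=[CH2:2])[CH2:3][O:1][S@:4](C)=O>>C[Si](C)(C)C[C:6]([CH2:2][S@@:4](C)(=O)=[O:1])=[CH2:3]`. As drawn, from left to right, this step is a [2,3] rearrangement of an allyl sulfinate to an allyl sulfone.

Now trace the atoms through the drawing with me. In the reactant, S4 has three neighbours: a methyl carbon, a doubly bonded oxygen and O1. O1 is bonded to the methylene carbon C3, and C3 is joined to C6. C6 holds the double bond to the methylene end C2, and it also carries a methylene group that bears the trimethylsilyl group. In the product, S4 has four neighbours: the same methyl carbon, two doubly bonded oxygens and C2. You can see that O1 stays on S4 all the way through the drawing. The double bond of the carbon chain has moved as well: C2-C6 drops to a single bond, and C6-C3 rises to a double bond. O1-S4 also rises to a double bond. The trimethylsilyl group and the methyl group on S4 stay untouched in the drawing. Read around the chain S4, O1, C3, C6, C2 and back to S4: at the transition state these reacting atoms form a ring of five atoms.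

We need two conventions for the walk along the path. What follows is electronic energy at B3LYP-D3(BJ)/def2-SVP in the gas phase wherever nothing else is named, with each barrier counted from the minimum at the reactant end of the path. By bond order is meant the Wiberg bond order in the IAO basis, by charge the IAO charge.

Keep your eye on C2-S4 and C3-O1 as we set off. 2% into the stretch of the path in which the bonds change, the electronic energy at B3LYP-D3(BJ)/def2-SVP in the gas phase stands at 16.8 kcal/mol above the minimum at the reactant end of the path; C2-S4 is 2.73 Å long (bond order 0.03), C3-O1 is 1.58 Å long (0.85).

Where does the transition state lie? The transition state comes at 38% of the stretch of the path in which the bonds change.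

How high is that point? The climb comes out as a barrier of 35.7 kcal/mol in electronic energy above the minimum at the reactant end of the path at B3LYP-D3(BJ)/def2-SVP in the gas phase. Right beside it stands a barrier of 36.8 kcal/mol in electronic energy above the minimum at the reactant end of the path at ωB97M-V/def2-TZVP//B3LYP-D3(BJ)/def2-SVP in the gas phase.

How far have the bond changes come there? Judged by how far the bond changes have come at the transition state, 48% on average (under 40% early, over 60% late), the transition state is central; the per cent of the stretch says where it lies on the way, which is another measure.

Which of your two bonds is further along at that point? C3-O1 is further along than C2-S4 at the transition state.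

And over the whole path, do the two bonds change together or one after the other? Along the path C2-S4 lags behind C3-O1.

At what point does each bond reach its halfway mark? C3-O1 is half changed at 27% of the stretch of the path in which the bonds change, and C2-S4 is half changed at 58% of that stretch.

The path has a single stage.

Now turn again to C2-S4 and C3-O1. 73% into the stretch of the path in which the bonds change, the electronic energy at B3LYP-D3(BJ)/def2-SVP in the gas phase stands at 27.3 kcal/mol above the minimum at the reactant end of the path; C2-S4 is 2.24 Å long (bond order 0.49), C3-O1 is 2.54 Å long (0.07). At 73% of that stretch the path is not yet at its end: the energy there lies 18.7 kcal/mol above the minimum at the product end of the path. The step as a whole carries a reaction energy in electronic energy between the minima at the two ends of the path at B3LYP-D3(BJ)/def2-SVP in the gas phase that comes to 8.6 kcal/mol. The def2-SVP basis is too small for the bonds of oxidised sulfur. On the same geometries the more reliable ωB97M-V/def2-TZVP gives this step a reaction energy of -6.5 kcal/mol. In electronic energy the step is therefore downhill, not uphill.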